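What exactly changes at the atoms when these two molecules react?

Read the groups off the drawing: `C[C:8]#[N+:1][CH2-:5].C[C:9](C1CC1)=[CH2:3]>>C[C:8]1=[N:1][CH2:5][C@@:9](C)(C2CC2)[CH2:3]1`. As drawn, from left to right, this step is a 1,3-dipolar cycloaddition of a nitrile ylide to an alkene.

The ylide is a chain of three atoms, C5, N1 and C8. C5 is a methylene end with a formal negative charge, and N1 bears a formal positive charge. A triple bond joins that nitrogen to C8, which carries a methyl group. The alkene has a methylene end, C3, double-bonded to C9, and C9 carries a methyl group and a cyclopropyl ring.

The product is a cyclic imine, a five-membered ring of four carbons and one nitrogen, with no formal charges. Each end of the ylide chain finds one alkene carbon. C8-C3 is a new bond, linking the methyl-bearing carbon of the ylide to the methylene end of the alkene. C5-C9 is a new bond too, linking the methylene end of the ylide to the alkene carbon with the two substituents. C3-C9 drops to a single bond, and the carbon-nitrogen triple bond of the ylide is a double bond in the product. No link between two atoms is gone outright. In the product, C3 and C5 are ring methylene groups. C9 has four carbon neighbours and is a stereocentre, drawn as one configuration.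

The comparison is of electronic energies in the gas phase; both levels are run on one set of geometries, from B3LYP-D3(BJ)/def2-SVP; by reaction energy is meant the difference between the separate, relaxed molecules of the two sides. At M06-2X/def2-TZVP this step's reaction energy is -72.6 kcal/mol; at ωB97M-V/def2-TZVP it is -76.7 kcal/mol, a shift of -4.1 kcal/mol. In this class, with 262 steps counted, the median shift is -3.8 kcal/mol and eight of ten fall between -4.3 kcal/mol and -3.4 kcal/mol; among those counted, this step lies inside that span. On a further step of the class, its reaction energy at M06-2X/def2-TZVP less 3.8 kcal/mol stands for the one at ωB97M-V/def2-TZVP; 0.5 kcal/mol is the margin, as far as that span reaches from the median; such a margin covers the move from one level to the other and says nothing of the error left at the second. Applied to this step, the rule turns -72.6 kcal/mol into -76.4 kcal/mol (less 3.8 kcal/mol); at ωB97M-V/def2-TZVP the calculation gives -76.7 kcal/mol; the difference, 0.3 kcal/mol, is inside the margin.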